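The step to be worked through is `C=[C:3]=[CH:9][C:7]1(C)C[C:1]1=C>>C=[C:3]1[CH:9]=[C:7](C)C[C:1]1=C`. The reactant `C=[C:3]=[CH:9][C:7]1(C)C[C:1]1=C` is a three-membered ring that bears an exocyclic methylene group on C1 and, on C7, a methyl group and an allenyl chain; the product `C=[C:3]1[CH:9]=[C:7](C)C[C:1]1=C` is a five-membered ring. On the convention of the answer: unless something else is named, an energy here is an electronic energy at B3LYP-D3/TZVP in the gas phase, and a barrier is counted from the reactant as the data set optimised it on its own. The RGD1 data set reports no path followed from this saddle point at a DFT level; it assigned the saddle point to this reaction with a trained classifier; the energies, at B3LYP-D3/TZVP, are the set's own, and the bond orders and charges are ours, at B3LYP-D3(BJ)/def2-SVP on the set's geometries. The data set lists this step in the opposite direction: the side told here as the reactant is the one that it lists as the product, and the barrier told here is counted from the data set's own energies of the saddle point and of that side. How high is the barrier, and how long are C1-C7 and C1-C3 at the transition state?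

Which bonds change? In the reactant C1 and C7 are neighbours in the small ring, and C7 carries C9, which is doubly bonded to the central allene carbon C3. In the product C1 is bonded to C3, and C1 and C7 are still joined through the ring methylene carbon but no longer directly. So C1-C7 breaks and C1-C3 forms. Between the two drawn structures C3-C9 drops to a single bond and C7-C9 rises to a double bond. The four atoms C1, C7, C9 and C3 make up the ring of reacting atoms at the saddle point.

What kind of transition state would one picture from the structures alone? The forecaster reasoned that this shift of an allyl-type fragment should have a stretched, radical-like saddle point. It thought, mistakenly, that odd electron density on C1 would be shared with the exocyclic methylene group; a radical at C1 would be vinylic, with its orbital at right angles to that π bond. It reasoned that density on C7 would be shared along C7-C9-C3, which should place it at the very carbon that has to bond to C1. The forecaster argued that opening the small ring and gaining a conjugated diene in a five-membered ring would make the step strongly downhill. The forecaster concluded that the saddle point should come before the old bond is wholly broken.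

How high did that make the barrier? The forecaster expected a value below that of an unassisted ring opening. It reasoned that the cost would nevertheless remain considerable, since the old bond should be largely broken before the new one gives anything back.

For this case the calculation gives a barrier in electronic energy at B3LYP-D3/TZVP in the gas phase (above the reactant as the data set optimised it on its own) that comes to 48.3 kcal/mol. On the barrier: the blind forecast of 32.0 kcal/mol for the barrier in electronic energy at B3LYP-D3/TZVP in the gas phase (above the reactant as the data set optimised it on its own) came out 16.3 kcal/mol too low.

What does the step give back? The calculation finds a reaction energy in electronic energy at B3LYP-D3/TZVP in the gas phase (between the molecules of the two sides, each as the data set optimised it on its own) that comes to -50.3 kcal/mol. For the way back it gives a reverse barrier in electronic energy at B3LYP-D3/TZVP in the gas phase (above the product as the data set optimised it on its own) that comes to 98.7 kcal/mol.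

How long are the two bonds at the saddle point? The forecaster expected the breaking bond to be strongly stretched. It expected the forming bond to be the longer of the two.

The calculated saddle point has C1-C7 at 1.68 Å and C1-C3 at 1.96 Å at the transition state. On the breaking bond: the forecast of 2.20 Å for C1-C7 came out 0.52 Å too long. On the forming bond: the forecast of 2.35 Å for C1-C3 came out 0.39 Å too long.

How far have the bonds changed there? A word on terms: by bond order is meant the Wiberg bond order in the IAO basis, by charge the IAO charge, at B3LYP-D3(BJ)/def2-SVP on the data set's geometries. The saddle point shows C1-C7 with a bond order of 0.67 at the transition state and C1-C3 with a bond order of 0.47. As shares of the whole change: C1-C7 has made 33% of its change in bond order, and C1-C3 has made 45% of its change in bond order. By this measure, the forecaster's guess that the old bond would be largely broken first did not hold. The two bonds that shift their double-bond character appear as C3-C9 with a bond order of 1.58 and C7-C9 with a bond order of 1.19. On the position of the saddle point: the transition state is early.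

Does charge build up on the reacting carbons? The calculation gives C1 with a charge of 0.01 e at the transition state, C3 with a charge of 0.03 e and C7 with a charge of 0.08 e.

In short: a barrier of 48.3 kcal/mol in electronic energy at B3LYP-D3/TZVP in the gas phase (above the reactant as the data set optimised it on its own); C1-C7 at 1.68 Å and C1-C3 at 1.96 Å at the transition state.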